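A: Start with the bonds. In `[H]/N=[C:2]1/C[NH:9][CH2:4][N:7]1O` the bond N9-C2 forms, while N7-C2 breaks and C4-N9 breaks. C4-N7 rises to a double bond.

B: So the methylene carbon C4 leaves with N7 and its hydroxyl group?

A: Yes. That fragment is `O[N:7]=[CH2:4]`. What remains is `[H]/N=[C:2]1/C[NH:9]1`, where N9 is now joined to the imine carbon C2.

B: The starting molecule holds a five-membered ring, and the second product a three-membered one. Which atoms take part at the saddle point?

A: C2, N7, C4 and N9. At the saddle point the reacting atoms form a ring of four atoms.

B: Where do the structures come from?

A: The saddle point and the minima on both sides were optimised at B3LYP-D3(BJ)/def2-SVP. The other levels are single points on those structures.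

B: Then the open questions are these. How high is the barrier? By how much does the number differ when the dispersion term is left out, and when the level is exchanged altogether?

A: One convention before any energy: unless something else is named, an energy here is an electronic energy at B3LYP-D3(BJ)/def2-SVP in the gas phase, and a barrier is counted from the minimum at the reactant end of the path.

B: Take the dispersion term to begin with.

A: In the calculation, at B3LYP-D3(BJ)/def2-SVP, in electronic energy, the D3(BJ) dispersion term moves the barrier, counted from the minimum at the reactant end of the path, by 0.3 kcal/mol, which counts as about the same.

B: And the other level?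

A: There, going from B3LYP-D3(BJ)/def2-SVP to M06-2X/def2-TZVP//B3LYP-D3(BJ)/def2-SVP, in electronic energy in the gas phase, raises the barrier, counted from the minimum at the reactant end of the path, by 1.2 kcal/mol.

B: Now the barriers themselves, in that order of levels.

A: For this step, keeping the structures of the saddle point and of the minima on both sides as B3LYP-D3(BJ)/def2-SVP gave them, the barrier in electronic energy above the minimum at the reactant end of the path in the gas phase is 92.2 kcal/mol at B3LYP-D3(BJ)/def2-SVP, 92.5 kcal/mol at B3LYP/def2-SVP and 93.5 kcal/mol at M06-2X/def2-TZVP.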